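B: What does this step cost in energy, and where does it finish?
A: Take the structures first: `c1(ccsc1)/[CH:9]=[CH:8]/[C:6](=O)n1oc(C)cc1=O.C(O)C[S-:1]>>o1n(c(cc1C)=O)/[C:6]([O-])=[CH:8]\[C@H:9](c1cscc1)[S:1]CCO`.
B: Which bonds change?
A: In kind, the step is a conjugate addition of a thiolate to an unsaturated carbonyl compound. The one new bond is C9-S1. C8-C9 becomes a single bond, C6-C8 rises to a double bond, and the C=O at C6 drops to a single bond.
B: What is attached to those atoms?
A: C9 carries the thiophene ring and one hydrogen. C8 carries one hydrogen. C6 is the carbonyl carbon, bonded to the ring nitrogen of the methyl-substituted ring. S1 is bonded to a two-carbon chain with a terminal hydroxyl. In the reactants S1 bears the negative charge; in the product the oxygen on C6 bears it.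
B: How far apart are C9 and S1 in the transition state, and what are the bond orders of C9-S1, C8-C9 and C6-C8?
A: Here GFN2-xTB yielded both the charges and the Wiberg bond orders. The saddle point shows C9-S1 measuring 2.61 Å at the saddle point, with a bond order of 0.29 for C9-S1. Across the carbon chain the computation gives a bond order of 1.52 for C8-C9 and a bond order of 1.21 for C6-C8.
B: And in the product?
A: There the optimised structure shows C9-S1 measuring 1.89 Å in the path's last minimum.
B: Which partner supplies the electrons at the saddle point?
A: The hydroxyethanethiolate has given up electron density at the saddle point, and the substrate has taken up electron density at the transition state.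
B: Now the cost.
A: The source of both geometries and energies is OrbMol v2 (a neural network potential). The potential imitates ωB97M-V in def2-TZVPD. A small network taught on similar steps at the potential's target DFT level corrected geometries and energies alike. Numbers mean gas-phase electronic energy, counted from the complex of the two partners. The computation finds a 7.4 kcal/mol barrier. The barrier is counted from a single conformer and arrangement of the partners, and a lower one is not ruled out.
B: And the finish?
A: The step comes out with a -0.9 kcal/mol reaction energy, between the path's two minima. A hydrogen bond that is not drawn joins a hydroxyl hydrogen to S1 at all three points.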